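On the left of `COC/[C:5](=[N:7]\C)[N:6]=[N+:9]=[N-:3]>>COC[c:5]1[n:7](C)[n:3][n:9][n:6]1`, C5 carries a methoxymethyl group and the azide chain N6, N9, N3, and it is double-bonded to N7, which bears a methyl group. On the right, N7-N3 is the one bond drawn as forming. The product is a five-membered ring of one carbon and four nitrogens.

The step drawn here, read from left to right, is an azide-tetrazole ring closure.

The forecaster reasoned that the reactant stood ready in the conformation the closure needs, and that little rotational cost should hide in the barrier. The forecaster pictured the azide bending as N3 approaches N7 in the plane of the molecule. Tethered and pre-aligned ends should pay less than separate partners would. For the balance of the step, the forecaster argued that the product should gain a new sigma bond and a stabilised ring. It judged that giving up the cumulated azide would cost energy, but that the balance should fall clearly toward the closed ring. The methyl on N7 was thought to favour the closed ring as well.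

For the figures that follow, barriers are counted from the reactant at its lowest located minimum; unless something else is named they are given in electronic energy, in the gas phase, at ωB97M-V/def2-TZVP//B3LYP-D3(BJ)/def2-SVP. The calculation finds a 13.6 kcal/mol barrier in electronic energy above the reactant at its lowest located minimum at ωB97M-V/def2-TZVP//B3LYP-D3(BJ)/def2-SVP in the gas phase. On the height of the saddle point, the blind forecast of 20.0 kcal/mol for the barrier in electronic energy above the reactant at its lowest located minimum at ωB97M-V/def2-TZVP//B3LYP-D3(BJ)/def2-SVP in the gas phase was 6.4 kcal/mol too high.

The ladder of corrections starts with a 13.2 kcal/mol barrier in electronic energy with zero-point energy above the reactant at its lowest located minimum at ωB97M-V/def2-TZVP//B3LYP-D3(BJ)/def2-SVP in the gas phase. Its next rung is a 12.7 kcal/mol barrier in enthalpy above the reactant at its lowest located minimum at ωB97M-V/def2-TZVP//B3LYP-D3(BJ)/def2-SVP in the gas phase. Then comes a 13.6 kcal/mol barrier in free energy (harmonic, 1 atm) above the reactant at its lowest located minimum at ωB97M-V/def2-TZVP//B3LYP-D3(BJ)/def2-SVP in the gas phase.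

The treatment of low modes after Grimme gives each vibration an entropy between that of a harmonic oscillator and that of a free rotor, closer to the rotor the softer the vibration, while zero-point energy and enthalpy stay harmonic. With that treatment the calculation arrives at a 13.7 kcal/mol barrier in free energy (low modes after Grimme, 1 atm) above the reactant at its lowest located minimum at ωB97M-V/def2-TZVP//B3LYP-D3(BJ)/def2-SVP in the gas phase. The other standard state brings a 13.6 kcal/mol barrier in free energy (harmonic, 1 M) above the reactant at its lowest located minimum at ωB97M-V/def2-TZVP//B3LYP-D3(BJ)/def2-SVP in the gas phase. Its counterpart with the treatment of low modes is a 13.7 kcal/mol barrier in free energy (low modes after Grimme, 1 M) above the reactant at its lowest located minimum at ωB97M-V/def2-TZVP//B3LYP-D3(BJ)/def2-SVP in the gas phase.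

One question remains: from where is the barrier counted? The calculation also has a 13.6 kcal/mol barrier in electronic energy above the minimum at the reactant end of the path at ωB97M-V/def2-TZVP//B3LYP-D3(BJ)/def2-SVP in the gas phase.

The step leads to the closed ring `COCc1nnnn1C`, with a reaction energy of -24.3 kcal/mol in electronic energy between the minima at the two ends of the path at ωB97M-V/def2-TZVP//B3LYP-D3(BJ)/def2-SVP in the gas phase. Its companion figure is a reaction energy of -24.3 kcal/mol in electronic energy between the separate, relaxed molecules of the two sides at ωB97M-V/def2-TZVP//B3LYP-D3(BJ)/def2-SVP in the gas phase. Beside it stands a reaction energy of -18.3 kcal/mol in electronic energy between the minima at the two ends of the path at B3LYP-D3(BJ)/def2-SVP in the gas phase. The blind forecast of -13.0 kcal/mol for the reaction energy in electronic energy between the separate, relaxed molecules of the two sides at ωB97M-V/def2-TZVP//B3LYP-D3(BJ)/def2-SVP in the gas phase was 11.3 kcal/mol too high.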